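In `C[S@:1](=[O:5])[CH2:8][CH2:9]C1CC1>>C[S:1][OH:5].C1CC1[CH:9]=[CH2:8]`, the bonds H9-C9 and C8-S1 have to be broken and the bond H9-O5 has to be made. As drawn, from left to right, this step is a sulfoxide syn elimination. The reactant, `C[S@:1](=[O:5])[CH2:8][CH2:9]C1CC1`, is one neutral molecule with no formal charge drawn on any atom. Its sulfur, S1, carries three groups: a methyl group, the oxygen O5 through a drawn double bond, and the methylene carbon C8. S1 is drawn with a defined configuration, and it is the one stereocentre of the molecule. C8 bears two hydrogens and is joined to C9. C9 is a second methylene carbon, and it bears H9, one further hydrogen and the cyclopropyl group. The cyclopropyl group is a ring of three carbons, and none of its bonds stands among those that change. O5 and C9 are joined through S1 and C8, and this chain of atoms is the link between the oxygen that receives the hydrogen and the carbon that gives it up.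

H9 is transferred from C9 to O5: H9-C9 breaks and H9-O5 forms. In the same step C8-S1 breaks, which separates the sulfur fragment from the carbon chain. The drawn structures leave open in what order these changes take place. Two neutral molecules result. C9-C8 rises to a double bond, and `[CH2:8]=[CH:9]C1CC1` is a cyclopropane with a vinyl group: C9 now bears the ring, one hydrogen and the double bond, and C8 is a terminal methylene end. The other product, `C[S:1][OH:5]`, is a sulfenic acid: S1 now bears the methyl group and a single bond to oxygen and is no longer a stereocentre, and O5 bears the former H9.

Both barriers count from the reactant at its lowest located minimum, at B3LYP-D3(BJ)/def2-SVP, with geometries and harmonic frequencies of that level, as an ideal gas at 298.15 K and 1 atm; in this class one molecule passes through the saddle point. From electronic to Gibbs free energy a barrier adds three changes: zero-point energy, thermal enthalpy, and entropy times minus the temperature. A correction of -3.2 kcal/mol leads from 24.8 kcal/mol in electronic energy to 21.6 kcal/mol in free energy. 66 reactions counted for the class: a median correction of -4.0 kcal/mol, four in five between -4.8 kcal/mol and -3.1 kcal/mol; here it lies inside that range. For a further reaction of the class: its electronic barrier less 4.0 kcal/mol, margin 0.9 kcal/mol: enough in at least four of five counted reactions. 24.8 kcal/mol less 4.0 kcal/mol leaves 20.8 kcal/mol; computed: 21.6 kcal/mol; the gap, 0.8 kcal/mol, lies inside the margin. This step's electronic barrier is better taken from ωB97M-V/def2-TZVP, which on the same geometries gives 37.9 kcal/mol.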